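Which bonds change in `c1ccc(CC[C:8]#[CH:7])cc1.Cl[B:2](Cl)[Cl:3]>>Cl[B:2](Cl)/[CH:7]=[C:8](/CCc1ccccc1)[Cl:3]`, and what does the calculation give for the barrier of this step? C7-B2 and C8-Cl3 have to be made, and B2-Cl3 has to be broken. As drawn, from left to right, this step is a haloboration of an alkyne, boron and the halogen adding to one side over four centres. The alkyne `[CH:7]#[C:8]CCc1ccccc1` is a terminal one: C7 carries a single hydrogen and is triple-bonded to C8, and C8 carries a chain of two methylene groups that ends in a phenyl ring. The boron partner `Cl[B:2](Cl)[Cl:3]` is boron trichloride, a neutral molecule in which B2 carries three chlorine atoms, Cl3 among them. In the product `Cl[B:2](Cl)/[CH:7]=[C:8](\[Cl:3])CCc1ccccc1`, C7 bears its hydrogen and a dichloroboryl group through the new C7-B2 bond, C8 bears the chain and Cl3 through the new C8-Cl3 bond, and C7-C8 is a double bond, with B2 and Cl3 on the same side of it. Gas phase, electronic energies, barriers from the separated molecules; the geometries come from B3LYP-D3(BJ)/def2-SVP. -9.5 kcal/mol: by so much this step's barrier moves from B3LYP/def2-SVP, 13.2 kcal/mol, to B3LYP-D3(BJ)/def2-SVP, 3.7 kcal/mol. Its class, 53 steps computed alike, has a median of -8.0 kcal/mol for that change, with eight of ten from -10.4 kcal/mol to -6.1 kcal/mol: this step lies inside that span. The barrier at B3LYP-D3(BJ)/def2-SVP of a next step computed alike is estimated by its barrier at B3LYP/def2-SVP with the class's median added, give or take 2.4 kcal/mol: of the steps counted, eight of ten or more bear that out. With nothing added this step's barriers at B3LYP/def2-SVP and at B3LYP-D3(BJ)/def2-SVP lie 9.5 kcal/mol apart; adding the median gives 5.2 kcal/mol and leaves 1.5 kcal/mol: within the allowance. This step is itself among the 53 steps counted.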